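`Fc1c(F)c(F)c([N:1]=[N+:9]=[N-:3])c(F)c1F.CCS(=O)(=O)[C:4]#[N:5]`

A pentafluorophenyl ring is bonded to N1, the substituted end of the azide chain, and an ethylsulfonyl group is bonded through its sulfur atom to C4, the carbon of the cyano group: `Fc1c(F)c(F)c([N:1]=[N+:9]=[N-:3])c(F)c1F.CCS(=O)(=O)[C:4]#[N:5]>>CCS(=O)(=O)[c:4]1[n:1](-c2c(F)c(F)c(F)c(F)c2F)[n:9][n:3][n:5]1`. As drawn, from left to right, this step is a 1,3-dipolar cycloaddition of an organic azide to a cyano group. The pentafluorophenyl ring carries five fluorine atoms, two of them on the ring carbons next to the carbon that bears N1. The azide chain runs N1, N9, N3; as drawn, N9 carries the formal positive charge, N3 carries the formal negative charge, and N9-N3 is a double bond. The sulfur atom on C4 also bears two oxygen atoms and an ethyl group. C4-N5 is drawn as a triple bond, and N5 stands at the open end of the cyano group with no substituent. Two bonds form between the molecules: N1-C4 joins the substituted end of the azide to the cyano carbon, and N3-N5 joins the unsubstituted end of the azide to the cyano nitrogen. In the product, drawn with no formal charges, five atoms make up a new ring of one carbon and four nitrogens, in which N1 bears the pentafluorophenyl ring and C4 the ethylsulfonyl group, side by side on neighbouring ring atoms. Electronic energies in the gas phase, barriers from the separated molecules; both levels on geometries from B3LYP-D3(BJ)/def2-SVP. The barrier of this step: 8.6 kcal/mol at B3LYP-D3(BJ)/def2-SVP; 15.1 kcal/mol at B3LYP-D3(BJ)/def2-TZVP; the move, +6.5 kcal/mol. Over 31 steps of the class, computed alike, that change has a median of +5.4 kcal/mol; its middle eight tenths run from +4.5 kcal/mol to +7.5 kcal/mol: this step lies inside that span. For a next step computed alike, put the B3LYP-D3(BJ)/def2-TZVP barrier at the B3LYP-D3(BJ)/def2-SVP barrier plus the class's median, allowance 2.1 kcal/mol: in eight of ten cases or more a counted step stayed within the allowance. By themselves this step's two barriers differ by 6.5 kcal/mol; once the median is added the distance is 1.1 kcal/mol (the sum: 14.0 kcal/mol): within the allowance. This step belongs to the 31 steps counted.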